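Let us start with what is drawn on the board: `c1coc([C@@H:6]([O:7][CH:9]=[CH2:3])[CH:4]=[CH2:2])n1`. C6 carries three things: the oxazole ring, the ether oxygen O7, and the vinyl group made of C4 and C2. On the other side of O7 sits a second vinyl group, C9 and C3. The product is `c1coc(/[CH:6]=[CH:4]\[CH2:2][CH2:3][CH:9]=[O:7])n1`. C3-C2 forms and O7-C6 breaks. C9-O7 rises to a double bond, and C6-C4 rises to a double bond. C3-C9 drops to a single bond, and C4-C2 drops to a single bond. The reacting atoms form a ring of six atoms at the transition state, and its shape is a boat. In the product the aldehyde sits at C9, and the alkene at C6 and C4 is joined directly to the oxazole ring.

Before any number, we retell what one would expect from the structures alone. The forecaster reasoned that the oxazole ring on C6 should ease the cleavage at that carbon through delocalisation. It reasoned that a boat should cost extra against a chair through eclipsing and poorer overlap of the two allylic fragments. For the reaction energy, the forecaster argued that the new carbonyl group and the conjugation of the new alkene with the heterocycle should pull the product down. It thought that the cis alkene would take a little of that back.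

Now we need a convention: unless something else is named, an energy here is an electronic energy at ωB97M-V/def2-TZVP on geometries from B3LYP-D3(BJ)/def2-SVP in the gas phase, and a barrier is counted from the reactant at its lowest located minimum. For the climb to the saddle point we write down a barrier in electronic energy above the reactant at its lowest located minimum at ωB97M-V/def2-TZVP//B3LYP-D3(BJ)/def2-SVP in the gas phase that comes to 33.8 kcal/mol. On that height, the blind forecast of 34.0 kcal/mol for the barrier in electronic energy above the reactant at its lowest located minimum at ωB97M-V/def2-TZVP//B3LYP-D3(BJ)/def2-SVP in the gas phase lies 0.2 kcal/mol over the calculated value and counts as a hit. The blind forecast of -20.0 kcal/mol for the reaction energy in electronic energy between the separate, relaxed molecules of the two sides at ωB97M-V/def2-TZVP//B3LYP-D3(BJ)/def2-SVP in the gas phase lies 3.3 kcal/mol over the calculated value.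

Next we walk through the kinds of energy for the same saddle point. With the vibrational ground state included, going from electronic energy to electronic energy with zero-point energy at B3LYP-D3(BJ)/def2-SVP in the gas phase lowers the barrier, counted from the reactant at its lowest located minimum, by 1.2 kcal/mol. One step on, going from electronic energy to enthalpy at B3LYP-D3(BJ)/def2-SVP in the gas phase lowers the barrier, counted from the reactant at its lowest located minimum, by 1.7 kcal/mol. The free energy of activation is the difference in Gibbs energy between the saddle point and the reactant, with the thermal and entropic terms of both included. Here we obtain a barrier in free energy (harmonic, 1 atm) above the reactant at its lowest located minimum at ωB97M-V/def2-TZVP//B3LYP-D3(BJ)/def2-SVP in the gas phase that comes to 33.7 kcal/mol. Treating the low modes differently leaves us with a barrier in free energy (low modes after Grimme, 1 atm) above the reactant at its lowest located minimum at ωB97M-V/def2-TZVP//B3LYP-D3(BJ)/def2-SVP in the gas phase that comes to 33.2 kcal/mol. At the other standard state we have a barrier in free energy (low modes after Grimme, 1 M) above the reactant at its lowest located minimum at ωB97M-V/def2-TZVP//B3LYP-D3(BJ)/def2-SVP in the gas phase that comes to 33.2 kcal/mol.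

Then the level of theory, on unchanged geometries: the barrier in electronic energy above the reactant at its lowest located minimum in the gas phase, always with the saddle point and the minima on both sides as optimised at B3LYP-D3(BJ)/def2-SVP, comes to 24.1 kcal/mol at B3LYP-D3(BJ)/def2-SVP, 34.8 kcal/mol at M06-2X/def2-TZVP, 32.6 kcal/mol at ωB97X-D/def2-TZVP and 33.8 kcal/mol at ωB97M-V/def2-TZVP. Against the geometry's own level, in electronic energy in the gas phase, the change from B3LYP-D3(BJ)/def2-SVP to M06-2X/def2-TZVP//B3LYP-D3(BJ)/def2-SVP raises the barrier, counted from the reactant at its lowest located minimum, by 10.6 kcal/mol. Likewise, in electronic energy in the gas phase, the change from B3LYP-D3(BJ)/def2-SVP to ωB97X-D/def2-TZVP//B3LYP-D3(BJ)/def2-SVP raises the barrier, counted from the reactant at its lowest located minimum, by 8.5 kcal/mol.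

The medium comes at the end of our round. Going from the gas phase to the SMD (solvation model based on density) continuum model of toluene at B3LYP-D3(BJ)/def2-SVP, in electronic energy, moves the barrier, counted from the reactant at its lowest located minimum, by 0.8 kcal/mol, which counts as about the same. Going from the gas phase to the SMD (solvation model based on density) continuum model of acetonitrile at B3LYP-D3(BJ)/def2-SVP, in electronic energy, moves the barrier, counted from the reactant at its lowest located minimum, by 0.6 kcal/mol, which counts as about the same.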